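`C=[CH:7][O:6][C:5](=C)[OH:8]`

The ring in which the bonds change has four atoms at the saddle point, C5, O6, C7 and O8, and the step that passes through it is `C=[CH:7][O:6][C:5](=C)[OH:8]>>C=[C:5]=[O:6].C=[CH:7][OH:8]`.

What do the drawn structures say about those atoms? On the left, O6 bridges C5 and C7, O8 carries its hydrogen on C5, and C5 and C7 each bear a methylene end. The right side holds two separate molecules, `C=[C:5]=[O:6]` with C5 and O6, and `C=[CH:7][OH:8]` with C7 and O8. C7-O8 forms, C7-O6 breaks, C5-O8 breaks, and C5-O6 rises to a double bond. The hydroxyl group passes from C5 to C7, and O6 ends up bonded to C5 alone.

Where do the geometries come from? The saddle point and the minima on both sides were optimised at B3LYP-D3(BJ)/def2-SVP. The levels B3LYP/def2-SVP, M06-2X/def2-TZVP and ωB97M-V/def2-TZVP are single points on those same geometries. Two questions stay open for this one saddle point: what does going to each level do to the barrier, and how high is the barrier at each?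

Take the shifts in turn. Energies are given in electronic energy at B3LYP-D3(BJ)/def2-SVP in the gas phase, unless something else is named, and a barrier is counted from the minimum at the reactant end of the path. The first single point differs from the geometry's own level by the dispersion term. For that term, at B3LYP-D3(BJ)/def2-SVP, in electronic energy, the D3(BJ) dispersion term moves the barrier, counted from the minimum at the reactant end of the path, by 0.5 kcal/mol, which counts as about the same. Next in line is M06-2X/def2-TZVP, with another functional and another basis set. Here, going from B3LYP-D3(BJ)/def2-SVP to M06-2X/def2-TZVP//B3LYP-D3(BJ)/def2-SVP, in electronic energy in the gas phase, raises the barrier, counted from the minimum at the reactant end of the path, by 2.6 kcal/mol. Then comes ωB97M-V/def2-TZVP, with the same basis set and a third functional. For this step, going from B3LYP-D3(BJ)/def2-SVP to ωB97M-V/def2-TZVP//B3LYP-D3(BJ)/def2-SVP, in electronic energy in the gas phase, moves the barrier, counted from the minimum at the reactant end of the path, by 0.8 kcal/mol, which counts as about the same.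

How high, then, is the barrier itself? The calculation starts from a barrier of 66.1 kcal/mol in electronic energy above the minimum at the reactant end of the path at B3LYP-D3(BJ)/def2-SVP in the gas phase. Next stands a barrier of 66.6 kcal/mol in electronic energy above the minimum at the reactant end of the path at B3LYP/def2-SVP//B3LYP-D3(BJ)/def2-SVP in the gas phase. The third value is a barrier of 68.8 kcal/mol in electronic energy above the minimum at the reactant end of the path at M06-2X/def2-TZVP//B3LYP-D3(BJ)/def2-SVP in the gas phase. The series ends with a barrier of 65.4 kcal/mol in electronic energy above the minimum at the reactant end of the path at ωB97M-V/def2-TZVP//B3LYP-D3(BJ)/def2-SVP in the gas phase.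

What separates the two ends of the path? The step comes to a reaction energy of 5.5 kcal/mol in electronic energy between the minima at the two ends of the path at B3LYP-D3(BJ)/def2-SVP in the gas phase. Beside it stands a reaction energy of 4.6 kcal/mol in electronic energy between the minima at the two ends of the path at B3LYP/def2-SVP//B3LYP-D3(BJ)/def2-SVP in the gas phase. Then comes a reaction energy of 6.7 kcal/mol in electronic energy between the minima at the two ends of the path at M06-2X/def2-TZVP//B3LYP-D3(BJ)/def2-SVP in the gas phase. The series ends with a reaction energy of 5.1 kcal/mol in electronic energy between the minima at the two ends of the path at ωB97M-V/def2-TZVP//B3LYP-D3(BJ)/def2-SVP in the gas phase.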